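Good, let us start with what stands on the board. In `COc1cccc[n:3]1` the ring holds five carbons and one nitrogen, N3. One of the two ring neighbours of N3 carries a methoxy group, and the other carries a hydrogen. In `C=C[CH2:2][Br:1]` the reacting carbon is C2, a methylene carbon with two hydrogens. C2 holds Br1 on one side and a vinyl group on the other. Those are the groups next to the reacting atoms, and we keep them in view as we write the step in full: `COc1cccc[n:3]1.C=C[CH2:2][Br:1]>>C=C[CH2:2][n+:3]1ccccc1OC.[Br-:1]`. The step drawn here, read from left to right, is a Menshutkin-type alkylation of an azine at nitrogen by an alkyl halide.

Reading across the arrow, N3-C2 forms and C2-Br1 breaks. C2 is the one atom common to both bonds. The methoxy group stays on its ring carbon, the vinyl group stays on C2, and the double bond of that vinyl group stands where it is drawn on both sides. On the right, N3 carries a formal positive charge inside the ring, and Br1 stands alone with a formal negative charge. Everything between the two sides has to come from the calculation, and we set out its terms now. Barriers are counted from the complex of the two partners; unless something else is named they are given in electronic energy, in a conductor-like polarizable continuum model of acetonitrile, at B3LYP-D3(BJ)/ma-def2-SVP (with p functions on hydrogen); the geometries were optimised in that medium too. By bond order is meant the Wiberg bond order in the IAO basis.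

We watch the distance from N3 to C2 and the distance from C2 to Br1. In the calculation, 4% into the stretch of the path in which the bonds change, the electronic energy at B3LYP-D3(BJ)/ma-def2-SVP (with p functions on hydrogen) in a conductor-like polarizable continuum model of acetonitrile stands at 6.1 kcal/mol above the complex of the two partners; N3-C2 is 2.69 Å long (bond order 0.04), C2-Br1 is 2.13 Å long (0.82).

Where does the transition state lie for N3-C2 and C2-Br1? The transition state comes at 43% of the stretch of the path in which the bonds change, and judged by how far the bond changes have come, the transition state is early. Which of N3-C2 and C2-Br1 has come further at that point? At the transition state, N3-C2 is less advanced than C2-Br1. How high is the transition state that joins N3 to C2 and parts C2 from Br1? It carries a 12.4 kcal/mol barrier in electronic energy above the complex of the two partners at B3LYP-D3(BJ)/ma-def2-SVP (with p functions on hydrogen) in a conductor-like polarizable continuum model of acetonitrile. The same passage of C2 from Br1 to N3 carries an 18.5 kcal/mol barrier in electronic energy above the complex of the two partners at ωB97M-V/def2-TZVP//B3LYP-D3(BJ)/ma-def2-SVP (with p functions on hydrogen) in a conductor-like polarizable continuum model of acetonitrile.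

And do N3-C2 and C2-Br1 change together or one after the other? Along the path C2-Br1 changes before N3-C2. C2-Br1 reaches half of its change at 40% of the stretch of the path in which the bonds change, and N3-C2 reaches half of its change at 63% of that stretch. The path has a single stage.

We return to N3-C2 and C2-Br1 once more. Along the path, 75% into the stretch of the path in which the bonds change, the electronic energy at B3LYP-D3(BJ)/ma-def2-SVP (with p functions on hydrogen) in a conductor-like polarizable continuum model of acetonitrile stands at 4.6 kcal/mol above the complex of the two partners; N3-C2 is 1.90 Å long (bond order 0.62), C2-Br1 is 2.89 Å long (0.11). The point at 75% of that stretch is not the path's end: its energy stands 25.3 kcal/mol above the minimum at the product end of the path. The calculation gives a -20.7 kcal/mol reaction energy in electronic energy between the minima at the two ends of the path at B3LYP-D3(BJ)/ma-def2-SVP (with p functions on hydrogen) in a conductor-like polarizable continuum model of acetonitrile.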